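In `[H]/[N:6]=[C:8](\NC)[CH:2]=O` the carbon C8 carries three groups: the imine nitrogen N6, drawn with a double bond to C8 and bearing one hydrogen, a methylamino group, and the formyl carbon C2 with its oxygen. In the product `C[NH+]=[C-:8][NH:6][CH:2]=O` the formyl group stands on N6, and C8 is left with two neighbours only, N6 and the methyl-bearing nitrogen, which is now drawn with a positive formal charge and a double bond to C8, while C8 is drawn with a negative one. The step is thus a shift of the formyl group from carbon to the neighbouring nitrogen. N6-C2 forms, C8-C2 breaks, and C8-N6 drops to a single bond. At the saddle point the reacting atoms C2, N6 and C8 form a ring of three atoms. The saddle point and the minima on both sides of it were optimised at B3LYP-D3(BJ)/def2-SVP in the gas phase; the other levels are single points on these geometries.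

Two questions are open. How high is the climb to this saddle point? And by how much does the number differ when the level is changed? As a convention, what follows is electronic energy at B3LYP-D3(BJ)/def2-SVP in the gas phase wherever nothing else is named, with each barrier counted from the minimum at the reactant end of the path.

The shifts are taken from the level of the geometries. One part of that level can be set apart, and at B3LYP-D3(BJ)/def2-SVP, in electronic energy, the D3(BJ) dispersion term moves the barrier, counted from the minimum at the reactant end of the path, by 0.6 kcal/mol, which counts as about the same. For the remaining level, in electronic energy in the gas phase, the change from B3LYP-D3(BJ)/def2-SVP to M06-2X/def2-TZVP//B3LYP-D3(BJ)/def2-SVP lowers the barrier, counted from the minimum at the reactant end of the path, by 1.2 kcal/mol.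

The products of the shift are a further matter. For the geometries' own level the calculation yields a reaction energy of 15.6 kcal/mol in electronic energy between the minima at the two ends of the path at B3LYP-D3(BJ)/def2-SVP in the gas phase. With the dispersion term left out it is a reaction energy of 15.0 kcal/mol in electronic energy between the minima at the two ends of the path at B3LYP/def2-SVP//B3LYP-D3(BJ)/def2-SVP in the gas phase. The third level has a reaction energy of 15.0 kcal/mol in electronic energy between the minima at the two ends of the path at M06-2X/def2-TZVP//B3LYP-D3(BJ)/def2-SVP in the gas phase.

As for the barriers themselves, with the saddle point and the minima on both sides kept as optimised at B3LYP-D3(BJ)/def2-SVP, the barrier in electronic energy above the minimum at the reactant end of the path in the gas phase comes to 49.4 kcal/mol at B3LYP-D3(BJ)/def2-SVP, 48.8 kcal/mol at B3LYP/def2-SVP and 48.3 kcal/mol at M06-2X/def2-TZVP.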